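`O=[c:2]1[o:5][c:9](-c2ccccc2Cl)[n:7][s:6]1>>O=[C:2]=[O:5].Clc1ccccc1[C:9]#[N+:7][S-:6]`

`O=[c:2]1[o:5][c:9](-c2ccco2)[n:7][s:6]1>>O=[C:2]=[O:5].c1coc([C:9]#[N+:7][S-:6])c1`

As drawn, from left to right, either reaction is a loss of carbon dioxide from a 1,3,4-oxathiazol-2-one to a nitrile sulfide.

The single change between the two structures is the group on C9. The 2-chlorophenyl member carries a benzene ring with a chlorine atom on the ring carbon next to the point of attachment, and the 2-furyl member carries a five-membered ring attached through the carbon next to its ring oxygen. Each reactant contains a five-membered ring of C2, O5, C9, N7 and S6. In this ring, C2 bears an exocyclic carbonyl oxygen and is bonded to O5 and S6, C9 is bonded to O5 and N7, and N7 is bonded to S6. In the 2-chlorophenyl member and the 2-furyl member alike, two ring bonds break, C9-O5 and S6-C2, and no new bond forms between separate atoms. C2 stays bonded to O5 and to its carbonyl oxygen, and C2-O5 rises to a double bond, giving carbon dioxide. The other fragment keeps the chain C9, N7, S6: C9-N7 rises to a triple bond, N7 carries a formal positive charge and S6 a formal negative one. The varied group sits directly on C9, an atom that loses a bond, and it stays there in the nitrile sulfide.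

Every barrier below is an electronic energy at B3LYP-D3(BJ)/def2-SVP; which barrier is the lower is said only for gaps over 1.0 kcal/mol; one set of geometries, from the gas phase, serves both media; the zero of both barriers is the reactant at its lowest located minimum. The 2-chlorophenyl member comes to a barrier of 31.0 kcal/mol in the gas phase, the 2-furyl member to one of 35.1 kcal/mol; the gap is 4.1 kcal/mol, and the lower barrier is the 2-chlorophenyl member's. The 2-chlorophenyl member's barrier stands at 30.4 kcal/mol and the 2-furyl member's at 35.1 kcal/mol in a conductor-like polarizable continuum model of acetonitrile, a gap of 4.7 kcal/mol with the 2-chlorophenyl member as the lower. Between the gas phase and the conductor-like model of acetonitrile the two barriers move by -0.6 kcal/mol (the 2-chlorophenyl member) and 0.0 kcal/mol (the 2-furyl member); the gap, the 2-furyl member's barrier less the 2-chlorophenyl member's, goes from +4.1 kcal/mol to +4.7 kcal/mol: a move of 0.6 kcal/mol. Taking the counted pairs of the class together, 189 pairs of 157 reactions, the same change of medium moves a barrier by 1.1 kcal/mol in the median and a pair's gap by 0.5 kcal/mol, sizes without sign; eight of ten gaps move by 1.3 kcal/mol or less; among the 73 pairs with a called gap in the gas phase the order is the same in the conductor-like model of acetonitrile for 51, the other way round for none and too close to call for 22; this pair is among those counted. Should a further pair of this class come up, the gap in the conductor-like model of acetonitrile is usually found within 1.3 kcal/mol of the gap in the gas phase; a single barrier is another matter: its median move, 1.1 kcal/mol, is at least twice the gap's, 0.5 kcal/mol; how true the continuum model is lies outside these numbers. The gap of this pair moves by 0.6 kcal/mol, which lies within the 1.3 kcal/mol that covers eight cases of ten; the order of the two holds, with the 2-chlorophenyl member the lower in the gas phase as in the conductor-like model of acetonitrile.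

How often such an estimate holds was counted on some computed cases of the class; for further cases it may hold less often.

Outside that comparison, on the same geometries, the more reliable ωB97M-V/def2-TZVP gives gas-phase barriers of 38.3 kcal/mol for the 2-chlorophenyl member and 43.3 kcal/mol for the 2-furyl member.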